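Student: How high is the barrier for `O=c1o[cH:3][cH:8][cH:7][cH:6]1.O=[N+]([O-])/[CH:4]=[CH:1]/C1CC1>>O=C1O[C@@H:3]2[CH:8]=[CH:7][C@H:6]1[C@H:1](C1CC1)[C@H:4]2[N+](=O)[O-]`, and what does its transition state look like?

Tutor: On first sight of these structures the forecaster thought the electronic pairing mismatched. It reasoned that the lactone carbonyl left the ring short of electrons and that the nitro group left the alkene short of electrons as well. The forecaster concluded that this pairing should cost a higher barrier than a well-matched pair would.

Before we follow that thought any further, let us read the drawing slowly, atom by atom. The step drawn here, read from left to right, is a Diels-Alder reaction of a 2-pyrone with an alkene. Partner A is `O=c1[cH:6][cH:7][cH:8][cH:3]o1`, which bears C3, C6, C7 and C8, and partner B is `O=[N+]([O-])/[CH:4]=[CH:1]/C1CC1`, which bears C1 and C4. The ring of partner A has six atoms: the ring oxygen, the carbonyl carbon, and then C3, C8, C7 and C6. C3 is the ring carbon bonded to the ring oxygen, and C6 is the ring carbon bonded to the carbonyl carbon. In partner B, C4 bears the nitro group and C1 bears the cyclopropyl group. Now compare the two sides of the drawing. Two bonds form, C6-C1 and C3-C4, and they close a new ring. C7-C8 rises to a double bond. C6-C7 drops to a single bond, and so do C8-C3 and C1-C4. In the product, the ring oxygen and the carbonyl carbon form a bridge between C3 and C6.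

With the labels in hand we can return to the forecaster. The forecaster expected the two forming bonds to differ. It mistakenly reasoned that the nitro group made C4 the more electrophilic end of the alkene, when in a nitroalkene that end is the far carbon, here C1. It argued, also mistakenly, that the lone pair of the ring oxygen raised the electron density at C3, when within the diene that donation goes to C8 and C6. The forecaster thought the cyclopropyl group on C1 would delay the contact between C1 and C6. The forecaster pictured C3-C4 as the short contact at the transition state and C6-C1 as a clearly longer one. The forecaster judged that both forming distances would stay beyond a full carbon-carbon bond and that both reacting systems would be only partly distorted. It concluded that the transition state should be central.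

Keep those expectations in mind while we go through the calculation one item at a time, with the geometry to begin with and the energy at the close. The saddle point has a single imaginary frequency of 473i cm-1, and the path runs in one stage.

Take the carbon that bears the nitro group. There the optimised structure has a C3-C4 distance of 2.14 Å at the transition state. The forecast of 2.15 Å for C3-C4 is 0.01 Å longer than the calculated value and counts as a hit. The cyclopropyl group stands on C1. The same structure has a C6-C1 distance of 2.19 Å. The forecast of 2.50 Å for C6-C1 is 0.31 Å longer than the calculated value. For scale, compare a C3-C4 distance of 1.54 Å at the product end of the path and a C6-C1 distance of 1.57 Å.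

How far have the bonds come, then? The charges are IAO charges and the bond orders are of Wiberg's kind, in the IAO basis, at B3LYP-D3(BJ)/def2-SVP. The bond order of C6-C1 at the transition state, 0.40, and that of C3-C4, 0.40, are about the same. In terms of progress, C6-C1 has covered 43% of the way to its product bond order at the transition state, and C3-C4 has covered 42% of the way to its product bond order. The two forming bonds have made 42% of their change in bond order on average. Turning to the motion across the saddle point, of the stretching of the two forming bonds in the imaginary mode, C6-C1 makes up 44%, and of the stretching of the two forming bonds in the imaginary mode, C3-C4 makes up 56%. Partner A has a C7-C8 bond order of 1.51 at the transition state, a C6-C7 bond order of 1.33 and a C8-C3 bond order of 1.31. Partner B has a C1-C4 bond order of 1.34. As for where the saddle point lies along the path, the blind forecast that the transition state would be central holds: the saddle point is central.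

On the flow of charge, partner A has given up 0.06 e of charge at the transition state, and partner B has taken up 0.06 e of charge at the transition state.

That leaves the energy. Unless something else is named, barriers are counted from the separated molecules and given in electronic energy, in the gas phase, at ωB97M-V/def2-TZVP//B3LYP-D3(BJ)/def2-SVP. Among the frontier orbitals, the gap from the HOMO of partner B to the LUMO of partner A at B3LYP-D3(BJ)/def2-SVP, 5.7 eV, is larger than the gap from the HOMO of partner A to the LUMO of partner B at B3LYP-D3(BJ)/def2-SVP, 4.4 eV. For the two distorted partners at the saddle point, the 23.4 kcal/mol of electronic energy to distort partner A, the 15.5 kcal/mol of electronic energy to distort partner B and the electronic interaction energy of -26.4 kcal/mol between them add up to the barrier of 12.5 kcal/mol in electronic energy above the separated molecules at B3LYP-D3(BJ)/def2-SVP in the gas phase. Over the whole step the calculation gives a reaction energy of -29.4 kcal/mol at ωB97M-V/def2-TZVP//B3LYP-D3(BJ)/def2-SVP in the gas phase, in electronic energy, between the separate, relaxed molecules of the two sides. Now the barrier itself: on the geometries optimised at B3LYP-D3(BJ)/def2-SVP, the saddle point's and those of the minima on both sides, the barrier in electronic energy above the separated molecules in the gas phase comes to 12.5 kcal/mol at B3LYP-D3(BJ)/def2-SVP, 18.0 kcal/mol at B3LYP-D3(BJ)/def2-TZVP, 12.5 kcal/mol at M06-2X/6-31G(d), 20.4 kcal/mol at ωB97X-D/def2-TZVP and 16.7 kcal/mol at ωB97M-V/def2-TZVP. The blind forecast of 22.0 kcal/mol for the barrier in electronic energy above the separated molecules at ωB97M-V/def2-TZVP//B3LYP-D3(BJ)/def2-SVP in the gas phase lies 5.3 kcal/mol over the calculated value.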